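Look first at what is drawn. In `O=S(=O)(c1ccccc1)[CH:9]=[N+:1]=[N-:6]` the carbon C9 carries a phenylsulfonyl group and one hydrogen, and it is joined to N1, which is joined in turn to the terminal nitrogen N6. In `FC(F)[C:5]#[CH:3]` the triple bond runs between C3, which bears only a hydrogen, and C5, which bears the difluoromethyl group. Each molecule offers two reacting ends, and you can see the fork already. Which end meets which?

On the path called substituted carbon at carbon, C9-C5 and N6-C3 form: `O=S(=O)(c1ccccc1)[CH:9]=[N+:1]=[N-:6].FC(F)[C:5]#[CH:3]>>O=S(=O)(c1ccccc1)[C@@H:9]1[N:1]=[N:6][CH:3]=[C:5]1C(F)F`. On the path called substituted carbon at nitrogen, C9-C3 and N6-C5 form: `O=S(=O)(c1ccccc1)[CH:9]=[N+:1]=[N-:6].FC(F)[C:5]#[CH:3]>>O=S(=O)(c1ccccc1)[C@H:9]1[N:1]=[N:6][C:5](C(F)F)=[CH:3]1`. Either way two bonds form and a five-membered ring closes, C9 keeps its phenylsulfonyl group as a saturated ring carbon, C9-N1 drops to a single bond, and the triple bond between C3 and C5 ends as a double bond. The two products differ in one thing: the carbon with the difluoromethyl group, C5, is bonded to C9 in one and to N6 in the other.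

What should you expect from the structures alone? The forecaster reasoned that C9 would stay the nucleophilic end of the diazo unit and N6 the electrophilic end. The forecaster argued that the difluoromethyl group would pull down the empty orbital of the alkyne and place its larger lobe on C3. It expected that C9 would pair with C3 and N6 with C5. The forecaster thought that the phenylsulfonyl group would also get in the way of the difluoromethyl group along C9-C5. The forecaster expected that the path called substituted carbon at nitrogen would have the lower barrier.

Barriers are counted from the separated molecules; unless something else is named they are given in electronic energy, in the gas phase, at ωB97M-V/def2-TZVP//B3LYP-D3(BJ)/def2-SVP. The blind forecast that the substituted carbon at nitrogen path would have the lower barrier does not hold: the barrier in electronic energy above the separated molecules at ωB97M-V/def2-TZVP//B3LYP-D3(BJ)/def2-SVP in the gas phase on the substituted carbon at carbon path, 14.5 kcal/mol, and that on the substituted carbon at nitrogen path, 14.3 kcal/mol, are about the same.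

Now walk to each saddle point. On both paths the reacting atoms form a ring of five atoms at the transition state. What are the two forming bonds doing there? The optimised structures show 2.24 Å for C9-C5 and 2.33 Å for N6-C3 at the transition state of the substituted carbon at carbon path, next to 2.20 Å for C9-C3 and 2.38 Å for N6-C5 at the transition state of the substituted carbon at nitrogen path.

Set the two barriers side by side. In the calculation, the barrier in electronic energy above the separated molecules at ωB97M-V/def2-TZVP//B3LYP-D3(BJ)/def2-SVP in the gas phase of the substituted carbon at nitrogen path and that of the substituted carbon at carbon path lie 0.2 kcal/mol apart, which counts as about the same. The substituted carbon at nitrogen path and the substituted carbon at carbon path lie too close to name a winner.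

What tells the two transition states apart? Turn to the bond orders. The bond orders are of Wiberg's kind, in the IAO basis, at B3LYP-D3(BJ)/def2-SVP. How far have the forming bonds come? Here the mean share of their change in bond order that the two forming bonds have made at the transition state of the substituted carbon at carbon path, 26%, and that at the transition state of the substituted carbon at nitrogen path, 25%, are about the same. How evenly do they move? The synchronicity at the transition state of the substituted carbon at carbon path, 0.91, is larger than that at the transition state of the substituted carbon at nitrogen path, 0.80. Where do the structures stand on the way from the reactants to the products? The transition state is early in both paths.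

And the products themselves, how do they compare? The reaction energy in electronic energy between the separate, relaxed molecules of the two sides at ωB97M-V/def2-TZVP//B3LYP-D3(BJ)/def2-SVP in the gas phase on the substituted carbon at carbon path, -58.9 kcal/mol, and that on the substituted carbon at nitrogen path, -58.6 kcal/mol, are about the same. One more pair of barriers comes from the calculation. The barrier in electronic energy above the separated molecules at B3LYP-D3(BJ)/def2-SVP in the gas phase on the substituted carbon at carbon path, 8.0 kcal/mol, and that on the substituted carbon at nitrogen path, 7.9 kcal/mol, are about the same.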